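Question: how does the barrier of the ring closure `C[C:5](=[CH2:8])/[C:2](N)=[N:4]/O>>C[C:5]1=[C:2](N)[N:4](O)[CH2:8]1` move when one set of optimised structures is re-evaluated at other levels of theory?

Answer. In the reactant `C[C:5](=[CH2:8])/[C:2](N)=[N:4]/O` the four reacting atoms lie in a chain: the methylene carbon C8 is doubly bonded to C5, C5 is singly bonded to C2, and C2 is doubly bonded to N4. C5 carries a methyl group, C2 carries an amino group, and N4 carries a hydroxyl group. C8 and N4 are the two ends of this chain, and in the product `C[C:5]1=[C:2](N)[N:4](O)[CH2:8]1` they are joined. The bond C8-N4 forms. C5-C8 drops to a single bond. C2-C5 rises to a double bond. C2-N4 drops to a single bond. At the saddle point the reacting atoms form a ring of four atoms.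

The saddle point and the minima on both sides of it were optimised at B3LYP-D3(BJ)/def2-SVP, and every other level is a single point on those structures. Before any energy, the convention: the level is B3LYP-D3(BJ)/def2-SVP in the gas phase and the energies are given in electronic energy, unless something else is named; a barrier is counted from the minimum at the reactant end of the path.

Two things are open. What does the dispersion term do to the barrier? What does the change of level do to it?

On the dispersion term the calculation gives that at B3LYP-D3(BJ)/def2-SVP, in electronic energy, the D3(BJ) dispersion term moves the barrier, counted from the minimum at the reactant end of the path, by 0.6 kcal/mol, which counts as about the same. For the other level the calculation gives that in electronic energy in the gas phase, the change from B3LYP-D3(BJ)/def2-SVP to ωB97M-V/def2-TZVP//B3LYP-D3(BJ)/def2-SVP raises the barrier, counted from the minimum at the reactant end of the path, by 1.5 kcal/mol.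

How high, then, is the barrier itself at each level? According to the calculation, the barrier in electronic energy above the minimum at the reactant end of the path in the gas phase, always with the saddle point and the minima on both sides as optimised at B3LYP-D3(BJ)/def2-SVP, comes to 43.7 kcal/mol at B3LYP-D3(BJ)/def2-SVP, 43.0 kcal/mol at B3LYP/def2-SVP and 45.2 kcal/mol at ωB97M-V/def2-TZVP.

There remains the energy of the product end of the path against the reactant end. The geometry's own level gives a reaction energy of 25.8 kcal/mol in electronic energy between the minima at the two ends of the path at B3LYP-D3(BJ)/def2-SVP in the gas phase. Leaving out the dispersion term, the calculation gives a reaction energy of 24.9 kcal/mol in electronic energy between the minima at the two ends of the path at B3LYP/def2-SVP//B3LYP-D3(BJ)/def2-SVP in the gas phase. The third level gives a reaction energy of 24.5 kcal/mol in electronic energy between the minima at the two ends of the path at ωB97M-V/def2-TZVP//B3LYP-D3(BJ)/def2-SVP in the gas phase.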